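I start with the drawing: `CC[C@@:2]1(C2CC2)[CH2:9][C:8](=O)[O:3]1>>CC[C:2](C1CC1)=[CH2:9].O=[C:8]=[O:3]`. C2 carries an ethyl group and a cyclopropyl group. It is also bonded to C9 and to O3. C9 is a methylene group between C2 and C8. C8 carries the carbonyl oxygen and is bonded to O3. So the ring has four atoms: C2, C9, C8 and O3. Now I read across the arrow. C9-C8 breaks. C2-O3 breaks. C9-C2 rises to a double bond. O3-C8 rises to a double bond. The ethyl and cyclopropyl groups stay on C2, and C9 ends as the methylene end of the alkene. C8 and O3 end up in the carbon dioxide.

The step drawn here, read from left to right, is a loss of carbon dioxide from a beta-lactone ([2+2] cycloreversion to an alkene).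

That leaves me with three open questions. How high is the saddle point? Where do the two sides stand against each other? How far does the barrier differ from level to level? I settle the ground rules now. The saddle point and the minima on both sides were optimised at B3LYP-D3(BJ)/def2-SVP. Every other level here is a single point on those structures.

What follows is electronic energy at B3LYP-D3(BJ)/def2-SVP in the gas phase wherever nothing else is named, with each barrier counted from the reactant at its lowest located minimum.

I begin at the level of the structures themselves. The calculation finds a 31.4 kcal/mol barrier in electronic energy above the reactant at its lowest located minimum at B3LYP-D3(BJ)/def2-SVP in the gas phase. For the balance of the whole step I have a -4.7 kcal/mol reaction energy in electronic energy between the separate, relaxed molecules of the two sides at B3LYP-D3(BJ)/def2-SVP in the gas phase.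

Next comes a level with the same basis set. I keep the structures and take the energies again. The climb comes out as a 31.9 kcal/mol barrier in electronic energy above the reactant at its lowest located minimum at B3LYP/def2-SVP//B3LYP-D3(BJ)/def2-SVP in the gas phase. The two sides now stand at a -9.0 kcal/mol reaction energy in electronic energy between the separate, relaxed molecules of the two sides at B3LYP/def2-SVP//B3LYP-D3(BJ)/def2-SVP in the gas phase. What is the shift in the barrier? Going from B3LYP-D3(BJ)/def2-SVP to B3LYP/def2-SVP//B3LYP-D3(BJ)/def2-SVP, in electronic energy in the gas phase, moves the barrier, counted from the reactant at its lowest located minimum, by 0.5 kcal/mol, which counts as about the same.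

The last level changes functional and basis set at once. Again I keep the structures. For the climb I get a 34.2 kcal/mol barrier in electronic energy above the reactant at its lowest located minimum at ωB97X-D/def2-TZVP//B3LYP-D3(BJ)/def2-SVP in the gas phase. The balance of the step is a -6.2 kcal/mol reaction energy in electronic energy between the separate, relaxed molecules of the two sides at ωB97X-D/def2-TZVP//B3LYP-D3(BJ)/def2-SVP in the gas phase. And the shift in the barrier against my starting level? Going from B3LYP-D3(BJ)/def2-SVP to ωB97X-D/def2-TZVP//B3LYP-D3(BJ)/def2-SVP, in electronic energy in the gas phase, raises the barrier, counted from the reactant at its lowest located minimum, by 2.8 kcal/mol.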